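The forecaster could see the drawn structures, the list of bonds that change, the level of theory and the medium; no energy, length or bond order of the calculation was available to it. The reaction is `C#[C:1][NH:6][CH:9](C)[OH:8]>>[H]/[N:6]=[CH:9]\C.C#[C:1][OH:8]`. In the reactant `C#[C:1][NH:6][CH:9](C)[OH:8]`, N6 carries the alkynyl carbon C1 and also C9, and C9 bears a methyl group and the hydroxyl oxygen O8. The products are the imine `[H]/[N:6]=[CH:9]\C` and the ynol `C#[C:1][OH:8]`. Between the two pictures O8-C1 forms, N6-C1 breaks and C9-O8 breaks, while C9-N6 rises to a double bond. The four reacting atoms C1, N6, C9 and O8 make up a ring of four atoms at the transition state, and the hydroxyl hydrogen stays on O8 on both sides.

From these structures the forecaster reasoned toward a barrier. It reasoned that a carbon substituent shifting within a four-membered ring should be costly, since the migrating carbon would have to bridge two heteroatoms at once with poor orbital overlap. The forecaster judged the linear alkynyl carbon to be a stiff migrating group. It thought that the methyl group on C9 would offer no help and that the hydroxyl hydrogen would take no part. Some relief was expected from the lone pair on N6, which should support the emerging imine. The forecaster argued that the terminal alkyne could accept some negative charge at C1, and it thought that this would soften the cost. On the position of the transition state, the forecaster held that neither product would be especially stable, and it expected the saddle point to be central. The forecaster concluded that N6-C1 and O8-C1 should both be stretched, to similar lengths.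

The geometry comes before the energies. The calculation gives the saddle point lengths of 1.56 Å for O8-C1 and 1.50 Å for N6-C1 and 1.85 Å for C9-O8 at the transition state. For the electronic side of the same picture, bond orders are Wiberg bond orders in the IAO basis and charges are IAO charges, at B3LYP-D3(BJ)/def2-SVP on the data set's geometries. In the four-membered ring the calculation finds O8-C1 with a bond order of 0.70 at the transition state and N6-C1 with a bond order of 0.86. The other two ring bonds appear as C9-O8 with a bond order of 0.48 and C9-N6 with a bond order of 1.25. On how far each of the two bonds at C1 has come: O8-C1 has made 61% of its change in bond order, and N6-C1 has made 27% of its change in bond order. For the bond between C9 and the oxygen, C9-O8 has made 52% of its change in bond order. Over the whole ring, the three forming and breaking bonds have made 46% of their change in bond order on average, and the calculation assigns a synchronicity of 0.79 at the transition state. The charges on the two heteroatoms come out as a charge of -0.35 e on N6 at the transition state and a charge of -0.45 e on O8.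

The question of height needs a convention: the level is B3LYP-D3/TZVP in the gas phase and the energies are given in electronic energy, unless something else is named; a barrier is counted from the reactant as the data set optimised it on its own. The energies are the RGD1 data set's own, at B3LYP-D3/TZVP; the set assigned the saddle point to this reaction with a trained classifier and reports no path followed from it at a DFT level; bond orders and charges are ours, at B3LYP-D3(BJ)/def2-SVP on the data set's geometries. For the forward direction the calculation gives a barrier of 73.5 kcal/mol in electronic energy at B3LYP-D3/TZVP in the gas phase (above the reactant as the data set optimised it on its own). The balance of the two sides is a reaction energy of 22.5 kcal/mol in electronic energy at B3LYP-D3/TZVP in the gas phase (between the molecules of the two sides, each as the data set optimised it on its own). For the way back the calculation gives a reverse barrier of 50.9 kcal/mol in electronic energy at B3LYP-D3/TZVP in the gas phase (above the separate products, each as the data set optimised it on its own).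

The verdicts can now be taken item by item. On the height: the blind forecast of 47.0 kcal/mol for the barrier in electronic energy at B3LYP-D3/TZVP in the gas phase (above the reactant as the data set optimised it on its own) came out 26.5 kcal/mol too low. On the forming bond: the blind forecast of 1.90 Å for O8-C1 at the transition state came out 0.34 Å too long. On the breaking bond at nitrogen: the forecast of 1.95 Å for N6-C1 came out 0.45 Å too long. On where the saddle point lies: the blind forecast that the transition state would be central holds: this is a central transition state.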